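`CS(=O)(=O)[N:7]=[S@:9](C)[CH2:8][C:1](C)=[CH2:2]`

Two bonds carry this case, C2-N7 and C8-S9, and the step is drawn as `CS(=O)(=O)[N:7]=[S@:9](C)[CH2:8][C:1](C)=[CH2:2]>>CS(=O)(=O)[N:7]([CH2:2][C:1](C)=[CH2:8])[S:9]C`. C2-N7 forms between the terminal methylene carbon C2 and the nitrogen N7. C8-S9 breaks between the sulfur S9 and the methylene carbon C8. Reading along the left-hand structure, N7 is bonded to S9, S9 to C8, C8 to C1 and C1 to C2. The new bond therefore joins the two ends of that chain, and the bond that breaks lies inside it. The carbon skeleton has to answer for this: C1-C8 rises to a double bond and C2-C1 drops to a single bond, so the drawn double bond has moved along the three carbons. The methyl group on C1 stays in place, N7 keeps its methanesulfonyl group and S9 keeps its methyl group. S9 has three neighbours on the left and two on the right, and the link between sulfur and nitrogen, drawn double on the left, is drawn single on the right. The step drawn here, read from left to right, is a [2,3] rearrangement of an allyl sulfilimine to an N-allyl sulfenamide.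

The saddle point and the minima on both sides were optimised at B3LYP-D3(BJ)/def2-SVP in the gas phase. Every other level in this discussion is a single point on those structures. What stays open is numerical. How high is the barrier to this shift of atoms at each level, and how far does the number differ from one level to the next? The setting, unless another is named: electronic energy, B3LYP-D3(BJ)/def2-SVP, the gas phase, with a barrier measured from the reactant at its lowest located minimum.

Begin with a change of basis set alone. In electronic energy in the gas phase, the change from B3LYP-D3(BJ)/def2-SVP to B3LYP-D3(BJ)/6-31G(d)//B3LYP-D3(BJ)/def2-SVP moves the barrier, counted from the reactant at its lowest located minimum, by 0.4 kcal/mol: the two values count as about the same. Next comes a change of functional with the basis set kept. In electronic energy in the gas phase, the change from B3LYP-D3(BJ)/def2-SVP to ωB97X-D/def2-SVP//B3LYP-D3(BJ)/def2-SVP raises the barrier, counted from the reactant at its lowest located minimum, by 6.2 kcal/mol.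

A barrier for this step is always a barrier at some level, and the absolute values belong side by side, in the same order of levels. Keeping the structures of the saddle point and of the minima on both sides as B3LYP-D3(BJ)/def2-SVP gave them, the barrier in electronic energy above the reactant at its lowest located minimum in the gas phase is 10.3 kcal/mol at B3LYP-D3(BJ)/def2-SVP, 11.3 kcal/mol at B3LYP/def2-SVP, 10.7 kcal/mol at B3LYP-D3(BJ)/6-31G(d) and 16.5 kcal/mol at ωB97X-D/def2-SVP.

The other end of the path needs its own numbers. With C2-N7 formed and C8-S9 broken, the product is the sulfenamide drawn on the right. For the two minima, the calculation arrives at a -30.5 kcal/mol reaction energy at B3LYP-D3(BJ)/def2-SVP in the gas phase, in electronic energy, between the reactant and the product, each at its lowest located minimum. Beside it stands a -29.7 kcal/mol reaction energy at B3LYP/def2-SVP//B3LYP-D3(BJ)/def2-SVP in the gas phase, in electronic energy, between the reactant and the product, each at its lowest located minimum. Then come a -27.2 kcal/mol reaction energy at B3LYP-D3(BJ)/6-31G(d)//B3LYP-D3(BJ)/def2-SVP in the gas phase, in electronic energy, between the reactant and the product, each at its lowest located minimum and a -32.5 kcal/mol reaction energy at ωB97X-D/def2-SVP//B3LYP-D3(BJ)/def2-SVP in the gas phase, in electronic energy, between the reactant and the product, each at its lowest located minimum. Outside that comparison, ωB97M-V/def2-TZVP, which benchmarks usually find more accurate, gives this step a barrier of 20.2 kcal/mol and a reaction energy of -20.3 kcal/mol on the same geometries.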